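What barrier does the step `FC(F)(F)c1ccc([N:2]=[N+:4]=[N-:3])cc1.c1coc(C[C:5]#[CH:9])n1>>FC(F)(F)c1ccc(-[n:2]2[n:4][n:3][c:5](Cc3ncco3)[cH:9]2)cc1` have, and what does its transition state look like?

The forecaster could see the structures, the bonds that change, the level of theory, the medium and the question; it could see no number of the calculation. The step drawn here, read from left to right, is a 1,3-dipolar cycloaddition of an azide to an alkyne. Partner A is `[N-:3]=[N+:4]=[N:2]c1ccc(C(F)(F)F)cc1`, which bears N2, N3 and N4, and partner B is `[CH:9]#[C:5]Cc1ncco1`, which bears C5 and C9. In partner A the azide chain runs from N2, which is joined to the aryl ring, through N4 to the terminal N3, and the trifluoromethyl group stands para to the azide on that ring. In partner B the triple bond joins C5 to C9; C9 carries the terminal hydrogen, and C5 carries the methylene group that links the alkyne to the oxazole ring. N2-C9 forms at one end of the azide and N3-C5 forms at the other. The product has a five-membered ring of three nitrogens and two carbons. The aryl ring stays on one ring nitrogen and the methylene arm on a ring carbon.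

The forecaster judged that partner B would behave like a simple alkyl-substituted terminal alkyne, with the methylene spacer insulating it from the oxazole. The forecaster reasoned that both partners must distort from linearity and that no strong donor-acceptor match would help them. The barrier above the complex should therefore be that of an intrinsically slow, uncatalysed step. The forecaster thought that the trifluoromethyl group would draw density from the azide and make N3 somewhat more electrophilic. It expected N3 to bond to C5, which it took, probably mistakenly, for the more nucleophilic carbon (in such an alkyne that is usually the terminal C9), so on that premise N3-C5 should be the shorter of the two new bonds and N2-C9 the longer. Both distances should stay above bonding range, and the ring should still be open at the saddle point. The forecaster concluded that the transition state would be central.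

In the calculation, the path has a single stage, and the saddle point has a single imaginary frequency of 377i cm-1. The first length to ask about is the bond to the terminal carbon. The optimised structure has N2-C9 at 2.22 Å at the transition state. The forecast of 2.30 Å for N2-C9 came out 0.08 Å too long, which counts as a hit. At the other end of the azide it has N3-C5 at 2.14 Å. The forecast of 2.20 Å for N3-C5 came out 0.06 Å too long, which counts as a hit. N2-C9 at the transition state, 2.22 Å, is longer than N3-C5, 2.14 Å. The closed ring has N2-C9 at 1.37 Å at the product end of the path and N3-C5 at 1.37 Å.

The energies come next. What follows is electronic energy at ωB97M-V/def2-TZVP on geometries from B3LYP-D3(BJ)/def2-SVP in the gas phase, with each barrier counted from the complex of the two partners, wherever nothing else is named. Over the whole step the calculation has a -65.0 kcal/mol reaction energy at ωB97M-V/def2-TZVP//B3LYP-D3(BJ)/def2-SVP in the gas phase, in electronic energy, between the minima at the two ends of the path. On the cost of reshaping the partners, the electronic distortion energy of partner A at B3LYP-D3(BJ)/def2-SVP in the gas phase, 19.0 kcal/mol, is larger than that of partner B, 7.5 kcal/mol. Set against that cost stands an electronic interaction energy of -12.9 kcal/mol between the two distorted partners at the transition state at B3LYP-D3(BJ)/def2-SVP in the gas phase. Then the barrier itself. The barrier in electronic energy above the complex of the two partners in the gas phase, always with the saddle point and the minima on both sides as optimised at B3LYP-D3(BJ)/def2-SVP, comes to 23.3 kcal/mol at B3LYP-D3(BJ)/def2-SVP, 22.1 kcal/mol at B3LYP-D3(BJ)/6-31G(d), 28.9 kcal/mol at M06-2X/def2-TZVP, 27.6 kcal/mol at ωB97X-D/6-311+G(d,p) and 27.0 kcal/mol at ωB97M-V/def2-TZVP. The blind forecast of 26.0 kcal/mol for the barrier in electronic energy above the complex of the two partners at ωB97M-V/def2-TZVP//B3LYP-D3(BJ)/def2-SVP in the gas phase came out 1.0 kcal/mol too low, which counts as a hit.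

That leaves the charges and the position of the saddle point along the path. Charges are IAO charges and bond orders are Wiberg bond orders in the IAO basis, at B3LYP-D3(BJ)/def2-SVP. Between the partners, partner B has given up 0.05 e of charge at the transition state, and partner A has taken up 0.05 e of charge at the transition state. For the frontier orbitals, the gap from the HOMO of partner A to the LUMO of partner B at B3LYP-D3(BJ)/def2-SVP, 6.5 eV, is larger than the gap from the HOMO of partner B to the LUMO of partner A at B3LYP-D3(BJ)/def2-SVP, 5.2 eV. The two forming bonds stand at an N2-C9 bond order of 0.26 at the transition state and an N3-C5 bond order of 0.30. The bonds inside the partners stand at an N4-N3 bond order of 2.12 and a C9-C5 bond order of 2.54. N2-C9 has covered 21% of the way to its product bond order, and N3-C5 has covered 23% of the way to its product bond order. The two forming bonds have made 22% of their change in bond order on average. At the transition state, N3-C5 and N2-C9 are about equally far along, with a synchronicity of 0.96 at the transition state. The blind forecast that the transition state would be central does not hold: the saddle point is early.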